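The bonds to make and break in `C[C@H:8]1[CH:6]=[C:7](c2cccc(C#N)c2)[CH2:2][S:9]1(=O)=O>>C/[CH:8]=[CH:6]\[C:7](c1cccc(C#N)c1)=[CH2:2].O=[S:9]=O` all sit on five labelled atoms. Two bonds break, C8-S9 and C2-S9, and both of them are bonds to S9. No bond forms between atoms that were unbonded. C8-C6 rises to a double bond, C7-C2 rises to a double bond, and C6-C7 drops to a single bond. That makes five changing bonds on five atoms, and each atom sits on exactly two of them, so the list closes into a loop around the ring.

Now the reactant, atom by atom. It is a five-membered ring running S9, C2, C7, C6, C8 and back to S9. S9 carries two oxygens, so this is a cyclic sulfone. C2 is a methylene. C7 carries a phenyl ring with a cyano group meta to the point of attachment. C6 has one hydrogen. C8 has one hydrogen and a methyl group, and it is a stereocentre as drawn.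

Then the carbon chain C2, C7, C6, C8. At the start it has one double bond, in the middle. At the finish it has two, one at each end, and the middle link is single. Sulfur leaves with its two oxygens as sulfur dioxide, bonded to no carbon, and what remains is an open diene. C8 is a stereocentre no longer, and the C8-C6 double bond of the diene has the methyl group and C7 on the same side as drawn. None of the atoms of the phenyl ring or the cyano group is labelled.

The calculation has all this as a single step, with one saddle point between the ring and the two products. What remains to ask is how high that saddle point stands.

No structure was relaxed in a solvent: each number there rests on single points at the gas-phase geometries and is set against the gas phase; energies are electronic, at B3LYP-D3(BJ)/def2-SVP, the barrier counted from the minimum at the reactant end of the path; 0.5 kcal/mol or less counts as about the same. The calculation gives a barrier of 22.9 kcal/mol in the gas phase. For acetonitrile, the conductor-like model raises the barrier by 2.0 kcal/mol; SMD raises it by 2.1 kcal/mol. For toluene, the conductor-like model raises the barrier by 1.2 kcal/mol; SMD raises it by 1.1 kcal/mol. In the conductor-like model the barrier comes out 0.8 kcal/mol higher in acetonitrile than in toluene. The charges are IAO charges. The labelled atoms are the four ring carbons C2, C6, C7 and C8 plus the sulfur S9: C8-S9 and C2-S9 break, C8-C6 and C7-C2 each rise to a double bond, and C6-C7 drops to a single bond. Signs aside, the labelled atoms bear 0.63 e less charge at the transition state than at the reactant end of the path. Of every 100 steps computed alike whose labelled atoms bear over 0.10 e less charge, signs aside, at the transition state, acetonitrile in the conductor-like model lowers the barrier in 31, leaves it about the same in 35 and raises it in 34: this step is one of the 34 with the higher barrier; in SMD acetonitrile raises this step's barrier. B3LYP-D3(BJ)/def2-SVP puts this step's gas-phase barrier too low: on the same geometries ωB97M-V/def2-TZVP gives 37.2 kcal/mol.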